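Notes to self on one ring-opening step. The forecaster saw only the drawn structures, the list of bonds that change, the method and the medium; it saw no geometry of the saddle point and no energy. Here is the step as drawn: `C[CH:9]([O:5]N)[CH:4]1C=[C:3]1O>>C/[CH:9]=[CH:4]/C=[C:3](/O)[O:5]N`.

What anyone can read off the drawing. The reactant `C[CH:9]([O:5]N)[CH:4]1C=[C:3]1O` holds a ring of three carbons with one double bond in it. C3 is a ring carbon of that double bond and bears a hydroxyl group. C4 is the saturated ring carbon, and it carries the side chain at C9. C9 bears a methyl group and the oxygen O5, and O5 bears the amino group. Between reactant and product C3-C4 breaks, and with that the three-membered ring is gone. C9-O5 breaks. C3-O5 forms. C4-C9 rises to a double bond. The product `C/[CH:9]=[CH:4]/C=[C:3](/O)[O:5]N` is an open chain with two double bonds, and C3 now holds both the hydroxyl group and O5. The reacting atoms C3, C4, C9 and O5 make a ring of four at the transition state.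

Now the forecast, retold briefly. The forecaster reasoned that a cyclic array of only four atoms would be a cramped arrangement for shifting the electrons, so the barrier should not be small. It thought the hydroxyl group on C3 would act as a donor, so that C3 could take on positive character as the ring bond loosens. In the forecaster's view that positive character would be what the incoming O5 needs. It reasoned that the methyl group on C9 would help the new double bond and any positive charge left at C9. The amino group was expected to be a spectator. The forecaster argued that opening the small ring and gaining conjugation should make the product much more stable. From this the forecaster concluded that the transition state would be central. It pictured the ring bond as already well stretched there, and it pictured the new bond from O5 to C3 as only partly made. These moderating features led it to a barrier that should be neither small nor extreme.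

Next, the geometry from the calculation. The saddle point shows lengths of 1.87 Å for C3-C4 and 1.99 Å for C9-O5 and 2.14 Å for C3-O5 at the transition state. For the two bonds at O5, C9-O5 at the transition state, 1.99 Å, is shorter than C3-O5, 2.14 Å.

A convention is needed here: bond orders are Wiberg bond orders in the IAO basis and charges are IAO charges, at B3LYP-D3(BJ)/def2-SVP on the data set's geometries. On how far each bond has changed: C3-C4 has made 50% of its change in bond order at the transition state, and C9-O5 has made 57% of its change in bond order. For the new bond, C3-O5 has made 27% of its change in bond order. On the two bonds at O5: at the transition state, C3-O5 is less advanced than C9-O5. As an average, the three forming and breaking bonds have made 45% of their change in bond order on average at the transition state. The calculation also gives C4-C9 with a bond order of 1.38. The charges it gives are 0.32 e on C3 and -0.47 e on O5.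

Now the energies, and one more convention: what follows is electronic energy at B3LYP-D3/TZVP in the gas phase wherever nothing else is named, with each barrier counted from the reactant as the data set optimised it on its own. Bond orders and charges are ours, at B3LYP-D3(BJ)/def2-SVP on the geometries of the RGD1 data set; the energies are that set's own, at B3LYP-D3/TZVP; the set assigned the saddle point to this reaction with a trained classifier, and it reports no path followed from it at a DFT level. The data set lists this step in the opposite direction: the side told here as the reactant is the one that it lists as the product, and the barrier told here is counted from the data set's own energies of the saddle point and of that side. The calculation gives a barrier of 50.5 kcal/mol in electronic energy at B3LYP-D3/TZVP in the gas phase (above the reactant as the data set optimised it on its own). For the two sides it gives a reaction energy of -39.7 kcal/mol in electronic energy at B3LYP-D3/TZVP in the gas phase (between the molecules of the two sides, each as the data set optimised it on its own). For the way back it gives a reverse barrier of 90.1 kcal/mol in electronic energy at B3LYP-D3/TZVP in the gas phase (above the product as the data set optimised it on its own).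

Item by item, then. On the height: the blind forecast of 35.0 kcal/mol for the barrier in electronic energy at B3LYP-D3/TZVP in the gas phase (above the reactant as the data set optimised it on its own) came out 15.5 kcal/mol too low. On the ring bond: the blind forecast of 2.10 Å for C3-C4 at the transition state came out 0.23 Å too long. On the new bond to oxygen: the forecast of 2.00 Å for C3-O5 came out 0.14 Å too short, which counts as a hit. On the look of the saddle point: the blind forecast that the transition state would be central holds: the saddle point is central.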